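Given `Fc1c(F)c(F)c([C:8]#[N+:3][S-:7])c(F)c1F.CO[C:6]#[C:2]C>>CO[c:6]1[c:8](-c2c(F)c(F)c(F)c(F)c2F)[n:3][s:7][c:2]1C`, what does it take to make C8-C6 and S7-C2, the two new bonds of the drawing, with no bond broken outright?

The step drawn here, read from left to right, is a 1,3-dipolar cycloaddition of a nitrile sulfide to an alkyne.

The left side holds two molecules. The first is a nitrile sulfide whose chain runs C8, N3, S7: C8 is triply bonded to N3, N3 bears a formal positive charge, and S7, singly bonded to N3, bears a formal negative charge. C8 carries a pentafluorophenyl group. That group is a benzene ring with a fluorine on each of five carbons. The second molecule is an alkyne with the triple bond C6-C2; C6 carries a methoxy group through its oxygen, and C2 carries a methyl group.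

The right side holds one neutral molecule, an isothiazole with a five-membered ring. Its ring runs C6, C8, N3, S7, C2 and back to C6. C8-C6 joins the carbon with the pentafluorophenyl group to the carbon with the methoxy group. S7-C2 joins the sulfur to the carbon with the methyl group. Both formal charges are gone on the product side. C8-N3, triple on the left, is a ring bond on the right, drawn double when the ring is written with alternating bonds. C6-C2, triple on the left, is drawn double in that same form of the ring. S7 and N3 carry no group outside the ring.

The two levels differ in how the energy is computed, not in the structures: the geometries are those of B3LYP-D3(BJ)/def2-SVP; electronic energies in the gas phase are used throughout; a reaction energy is the difference between the separate, relaxed molecules of the two sides. This step's reaction energy is -84.0 kcal/mol at B3LYP-D3(BJ)/def2-SVP and -93.8 kcal/mol at ωB97M-V/def2-TZVP; that is a shift of -9.8 kcal/mol. Among the 396 steps counted for this class, shifts run from -8.3 kcal/mol to -4.7 kcal/mol in eight cases of ten, with a median of -6.5 kcal/mol; this step, one of those counted, lies under that span. For a further step in this class, the class's rule gives that step's reaction energy at ωB97M-V/def2-TZVP as the one at B3LYP-D3(BJ)/def2-SVP less 6.5 kcal/mol; 1.8 kcal/mol is the margin (how far that span reaches from its median); the margin tells how well the one level can stand in for the other in this class, not how accurate either is. This step by the rule: -84.0 kcal/mol less 6.5 kcal/mol comes to -90.5 kcal/mol; at ωB97M-V/def2-TZVP the calculation gives -93.8 kcal/mol, a gap of 3.3 kcal/mol, outside the margin.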